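Let us put the reactant on the board, `[H]/[N:5]=[C:2](\C)[CH:9](C)[CH:1](C)[NH:3]N`, and read what hangs where. N3 carries the hydrogen H3 and a second nitrogen, an amino group. N3 is bonded to C1, and C1 bears a methyl group. C1 is bonded to C9, which bears a methyl group of its own. C9 is bonded to C2, the imine carbon, again with a methyl group, and C2 is doubly bonded to N5, which has one hydrogen. If we count round H3, N3, C1, C9, C2 and N5, we have the six reacting atoms, and at the transition state they form a ring of six.

The products are `C/[CH:1]=[N:3]\N` and `C/[C:2]([NH2:5])=[CH:9]/C`. N5-H3 forms. H3-N3 breaks, and C9-C1 breaks, which cuts the molecule into two pieces. C1-N3 rises to a double bond. C2-C9 rises to a double bond. C2-N5 drops to a single bond.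

What would somebody say who has only these drawings? The forecaster reasoned that the bond from N3 to H3 would be loosened by the lone pair of the neighbouring nitrogen. It thought that N5, as a basic imine nitrogen, would take up the hydrogen readily. It also expected that the methyl groups would weaken the breaking carbon-carbon bond somewhat and would help the developing double bonds. The forecaster concluded that the barrier should lie below that of an all-carbon fragmentation of the same type. On the sequence, the forecaster argued that the hydrogen shift should run ahead of the carbon-carbon cleavage, since the donor bond was thought to be weak and the acceptor basic. It expected no intermediate, so the path should run in a single stage. The forecaster judged that the heavy-atom cleavage would be the costly part, so the transition state should sit midway along the path.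

Now we walk the path. Two conventions before any value goes on the board: barriers are counted from the minimum at the reactant end of the path; unless something else is named they are given in electronic energy, in the gas phase, at B3LYP-D3(BJ)/def2-SVP; and the bond orders are of Wiberg's kind, in the IAO basis.

We stop on the way up and look at the three bonds of the ring that form or break. In the calculation, 24% into the stretch of the path in which the bonds change, the electronic energy at B3LYP-D3(BJ)/def2-SVP in the gas phase stands at 19.7 kcal/mol above the minimum at the reactant end of the path; N5-H3 is 1.78 Å long (bond order 0.10), H3-N3 is 1.04 Å long (0.81), C9-C1 is 1.85 Å long (0.78).

What stands at the top? The climb comes out as a barrier of 34.8 kcal/mol in electronic energy above the minimum at the reactant end of the path at B3LYP-D3(BJ)/def2-SVP in the gas phase. On the same geometries the second level gives a barrier of 42.5 kcal/mol in electronic energy above the minimum at the reactant end of the path at ωB97M-V/def2-TZVP//B3LYP-D3(BJ)/def2-SVP in the gas phase. Concerning the height, the blind forecast of 32.0 kcal/mol for the barrier in electronic energy above the minimum at the reactant end of the path at B3LYP-D3(BJ)/def2-SVP in the gas phase was 2.8 kcal/mol too low.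

Where along the stretch is that summit? The transition state lies at 51% of the stretch of the path in which the bonds change. On its position, the blind forecast that the transition state would be central holds: judged by how far the bond changes have come, the transition state is central.

Next question: which of the bonds goes before which? The forecast that N5-H3 would change before C9-C1 along the path is one that the numbers at our stop on the way up lean against: they put C9-C1 ahead there, though not by enough on every measure for a firm call.

And is there any resting place between the two ends? As to the profile, the forecast that the path would run in one stage holds: the path has a single stage.

Finally we look at the same three bonds once again: 100% into the stretch of the path in which the bonds change, the electronic energy at B3LYP-D3(BJ)/def2-SVP in the gas phase stands at 12.2 kcal/mol above the minimum at the reactant end of the path; N5-H3 is 1.03 Å long (bond order 0.86), H3-N3 is 2.02 Å long (0.05), C9-C1 is 2.74 Å long (0.03).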